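`[H]/N=[C:6](/C)[C:4](=C)/[C:3](C)=[N:1]/N`

Start with the ring of four reacting atoms at the saddle point, N1, C3, C4 and C6, in the reaction `[H]/N=[C:6](/C)[C:4](=C)/[C:3](C)=[N:1]/N>>[H]/N=[C:6](/C)[N:1](N)[C:3](C)=[C:4]=C`. A carbon-nitrogen bond forms, a carbon-carbon bond breaks, a carbon-carbon single bond becomes a double bond and a carbon-nitrogen double bond becomes a single bond: this pattern the step shares with the other members of its class, steps that start from one molecule, all from a public data set, all recomputed at one level. The sorting looks at the changing bonds and at which of them share an atom, at nothing beyond in the molecule; the members hold up to 10 non-hydrogen atoms.

What do you have in the reactant? You have one open-chain molecule. How are the four atoms joined as drawn? N1 is bonded to C3, C3 to C4 and C4 to C6, while N1 and C6 share no bond. What sits on them? C6 bears a methyl group and a double bond to a nitrogen carrying one hydrogen. C3 bears a methyl group and its double bond to N1, and N1 bears an amino group. C4 bears a methylene end through a double bond.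

Which bonds change? C6-N1 forms and C4-C6 breaks. C3-C4 rises to a double bond, and C3-N1 drops to a single bond. What is new in the product? N1 now bears C3, C6 and its amino group through three single bonds. C6 bears N1 in the place of C4. C4 has double bonds on both sides, to C3 and to its methylene carbon.

In this class one molecule passes through the saddle point; its barriers here are measured from the minimum at the reactant end of the path, at B3LYP-D3(BJ)/def2-SVP, gas phase, on that level's own geometries and harmonic frequencies. A barrier with zero-point energy is the electronic barrier plus the change in the energy that vibrations retain at absolute zero. This step has an electronic barrier of 63.4 kcal/mol; with zero-point energy it stands at 61.1 kcal/mol: a correction of -2.3 kcal/mol. Four in five of 281 counted steps of the class show a correction from -3.2 kcal/mol to -1.4 kcal/mol, median -2.1 kcal/mol; this step's correction lies inside that range. A margin of 1.1 kcal/mol around the electronic barrier less 2.1 kcal/mol took in at least four in five of these steps: keep it for a further step. The rule's answer for this step is 61.3 kcal/mol, the calculated barrier 61.1 kcal/mol; they part by 0.2 kcal/mol: inside the margin.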